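`CC(C)[C:9]#[N+:4][O-:1].CC[C:5]#[C:3]C>>CC[c:5]1[o:1][n:4][c:9](C(C)C)[c:3]1C`

`CC(C)[C:9]#[N+:4][O-:1].C[C:3]#[C:5]Br>>CC(C)[c:9]1[n:4][o:1][c:5](Br)[c:3]1C`

As drawn, from left to right, either reaction is a 1,3-dipolar cycloaddition of a nitrile oxide to an alkyne.

One group is changed between the two drawings: the ethyl member has an ethyl group on C5, and the bromo member has a bromine atom there. The nitrile oxide is common to both reactions. It has an isopropyl group on C9, a triple bond from C9 to N4, and O1 on N4, with a positive charge drawn on N4 and a negative charge on O1. The alkyne has its triple bond between C3 and C5, with a methyl group on C3 and the changed group on C5. In both reactions two bonds form, C9-C3 and O1-C5. No bond is drawn as breaking; C9-N4 and C3-C5 are triple bonds in the starting materials and ring bonds in the products. The changed group sits directly on C5, an atom that gains a bond. Each product is a five-membered isoxazole ring, running O1, N4, C9, C3, C5 and back to O1. The ring has the isopropyl group on C9 and the methyl group on C3. C5, next to O1, keeps the ethyl group in the ethyl member and the bromine atom in the bromo member.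

Two barriers that lie 1.0 kcal/mol or less apart count as too close to call; the energies in both media rest on the geometries optimised in the gas phase; the two barriers have the same kind of zero: the separated molecules; every barrier below is an electronic energy at B3LYP-D3(BJ)/def2-SVP.

The ethyl member's barrier stands at 12.6 kcal/mol and the bromo member's at 13.9 kcal/mol in the gas phase: the ethyl member has the lower barrier, by 1.3 kcal/mol.

In a conductor-like polarizable continuum model of toluene the barrier is 13.7 kcal/mol for the ethyl member and 14.6 kcal/mol for the bromo member: the two lie 0.9 kcal/mol apart, too close to call.

Going from the gas phase to the conductor-like model of toluene, the barrier of the ethyl member moves by +1.1 kcal/mol, that of the bromo member by +0.7 kcal/mol; taken as the bromo member's barrier less the ethyl member's, the gap is +1.3 kcal/mol in the gas phase and +0.9 kcal/mol in the conductor-like model of toluene, a move of 0.4 kcal/mol.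

Across 182 counted pairs of 139 reactions in this class, 1.1 kcal/mol is the median size of a barrier's move and 0.2 kcal/mol that of a gap's; eight of ten gaps move by 0.5 kcal/mol or less; the order that is called in the gas phase, in 99 pairs, stands in the conductor-like model of toluene in 92, is turned round in none and is too close to call in 7; this pair is one of those counted.

When a further pair of the class is taken up, the gap in the gas phase carries over to the conductor-like model of toluene as it is, within 0.5 kcal/mol in eight cases of ten; against a gap's 0.2 kcal/mol, a barrier's own median move is 1.1 kcal/mol: twice as much or more; these numbers are on the change of medium alone, not on how true the continuum model is.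

For this pair the gap's move is 0.4 kcal/mol: within the 0.5 kcal/mol that covers eight cases of ten; and the order that is called in the gas phase cannot be called in the conductor-like model of toluene.

How often such an estimate holds was counted on some computed cases of the class; for further cases it may hold less often.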